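The reactant side holds two molecules, `CC(=O)[CH:1]=[N+:8]=[N-:7]` and `C/[CH:5]=[CH:2]/C=O`: an acetyl-substituted diazo compound whose carbon carries a linear pair of nitrogen atoms, and an alkene bearing a methyl group at one end and a formyl group at the other. The product `CC(=O)[C@@H:1]1[N:8]=[N:7][C@H:5](C)[C@H:2]1C=O` is a five-membered ring with an azo unit. Two bonds form, C1-C2 and N7-C5. In the calculation the reactant end of the path is one complex in which the two partners lie side by side.

Reactant end of the path, transition state, product end: in that order, the labelled atoms' IAO charges, at B3LYP-D3(BJ)/def2-SVP, in e: C1 -0.29, -0.15, -0.09; N8 0.26, 0.11, -0.11; N7 -0.08, -0.06, -0.09; C2 -0.20, -0.20, -0.19; C5 -0.06, -0.10, -0.02. N8 is the central nitrogen of the diazo group, drawn with a formal positive charge between the diazo carbon and the terminal nitrogen; among the labelled atoms N8 has become more negative by 0.15 e on the way to the transition state, more than any other. C1 is the diazo carbon, which carries the acetyl group and one hydrogen atom next to N8, and the largest shift toward positive charge among the labelled atoms on the way to the transition state is C1's: 0.14 e. About half of the shift in charge on the labelled atoms is done by the transition state.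

The Wiberg bond orders (IAO basis, at B3LYP-D3(BJ)/def2-SVP) of the bonds that change, again at the reactant end of the path, the transition state and the product end: C1-C2 0.00, 0.34, 0.98; N7-C5 0.00, 0.44, 0.97; C1-N8 1.36, 1.26, 0.96; C2-C5 1.81, 1.39, 0.95; N8-N7 2.42, 2.22, 1.98. The synchronicity at the transition state is 0.87: it is counted only over the bonds that form or break (C1-C2 and N7-C5), not over those that only change their order, and 1 would mean that all of them have gone through the same share of their change in bond order. Reactant end of the path, transition state, product end: in that order, the sum of the Wiberg orders of the changing bonds that end at one atom: N8 (C1-N8 and N8-N7): 3.78, 3.48, 2.94, the transition state's neither the lowest nor the highest of the three by as much as 0.10; C1 (C1-C2 and C1-N8): 1.36, 1.60, 1.94, the transition state's neither the lowest nor the highest of the three by as much as 0.10. With the five reacting atoms closed into a ring at the transition state, the computed path from the diazo compound and the alkene has a barrier in electronic energy above the separated molecules at ωB97M-V/def2-TZVP//B3LYP-D3(BJ)/def2-SVP in the gas phase that comes to 18.4 kcal/mol.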